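What sits at the reacting atoms of this step, and which bonds are new on the product side?

Start with the groups, which the drawing gives directly: `N#CC[N:7]=[N+:6]=[N-:2].CS[C:9]#[CH:1]>>CS[c:9]1[n:7](CC#N)[n:6][n:2][cH:1]1`. As drawn, from left to right, this step is a 1,3-dipolar cycloaddition of an azide to an alkyne.

The azide is `N#CC[N:7]=[N+:6]=[N-:2]`, a chain of three nitrogens, N7, N6 and N2, with a formal positive charge on N6 and a formal negative charge on N2. N7 bears a methylene group, and that methylene carries a cyano group. N2, at the other end of the chain, is bonded to N6 alone. The alkyne is `[CH:1]#[C:9]SC`, and its triple bond joins C9 and C1. C9 bears a sulfur atom, which carries a methyl group; C1 is the terminal carbon and bears one hydrogen.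

The product side holds one molecule, `CS[c:9]1[cH:1][n:2][n:6][n:7]1CC#N`, a triazole with no formal charge. Two bonds form, N7-C9 and N2-C1, and they close a ring of five atoms: N7, N6, N2, C1 and C9. No atom leaves its partner in this step. N7-N6 and N6-N2, drawn double on the left, and C9-C1, drawn triple there, are ring bonds on the right. The sulfur on C9 and the methylene on N7 stand on neighbouring ring atoms.

All energies are electronic energies in the gas phase; each reaction energy is taken between the separate, relaxed molecules of the two sides; both levels are run on one set of geometries, from B3LYP-D3(BJ)/def2-SVP. The reaction energy of this step is -74.1 kcal/mol at B3LYP-D3(BJ)/def2-SVP, -65.7 kcal/mol at B3LYP-D3(BJ)/def2-TZVP; that is a shift of +8.4 kcal/mol. Within the class, over 427 counted steps, the same change of level shifts the reaction energy by +8.2 kcal/mol in the median, by +7.1 kcal/mol to +9.3 kcal/mol in eight of ten; among those counted, this step lies inside that span. Given a further step of the class, add 8.2 kcal/mol to the value at B3LYP-D3(BJ)/def2-SVP, and the result estimates its reaction energy at B3LYP-D3(BJ)/def2-TZVP, with a margin of 1.1 kcal/mol (how far the span above reaches from its median); that margin is on the change of level alone. Worked on this step, -74.1 kcal/mol plus 8.2 kcal/mol makes -65.9 kcal/mol; the calculation at B3LYP-D3(BJ)/def2-TZVP has -65.7 kcal/mol, a gap of 0.2 kcal/mol, inside the margin.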